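The part that moves in `Cc1nc(C)[cH:4][c:6]([c:7]1[CH3:8])-[c:3]1[cH:5]c2n(C3CC3)cc(c(c2c[c:10]1[F:2])=O)C(=O)O` (case A) is the bond C3-C6, which joins the benzene ring of a fused bicyclic system to a pyridine ring. The part that moves in `[cH:11]1cc(c[c:15](F)[c:16]1-[n:18]1[c:13]([CH3:12])nc(C#Cc2ccnc(c2)C)[cH:14]1)F` (case B) is the bond N18-C16, which joins a ring nitrogen of an imidazole to a benzene ring carrying fluorine. Each shows the passage of two linked aromatic rings through a common plane. The two axes are alike in one respect: each ring carries substituents on the atoms flanking the bond, and the groups found there are of the same kinds. OrbMol v2 (a neural network potential) provided both geometries and energies. The axes differ in the bond and in the rings: case A has a carbon-carbon axis between two six-membered rings, whereas case B has a nitrogen-carbon axis between a five-membered ring and a six-membered ring. The remaining groups lie away from the axis: in case A, a ketone, a carboxylic acid group and a cyclopropyl group on the ring nitrogen of the fused system, and in case B, an alkyne link from the imidazole to a pyridine ring bearing a methyl group.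

Take case A first. Of the four atoms beside the axis of case A, C10 bears a fluorine, C5 bears a hydrogen, C7 bears a methyl group and C4 bears a hydrogen. At the transition state C10 of case A faces C4 and C5 faces C7. The twist of one ring against the other of case A goes from about 60° before the turn to 1° at the transition state and to about 60° after the turn. The torsion C10-C3-C6-C7 of case A measures 179° at the transition state. On the edge where C10 of case A faces C4, the closest contact at the saddle point is F2···H4 at 1.92 Å. On the edge where C5 of case A faces C7, the closest contact at the transition state is H5···H8 at 1.89 Å. Before the turn C3-C6 of case A is 1.49 Å, at the saddle point 1.51 Å, after the turn 1.49 Å. The angle C5-C3-C6 of case A is 120° before the turn, 122° in the transition state and 121° after the turn. The measure is gas-phase electronic energy, from the starting form. The turn passes through a saddle point 12.5 kcal/mol above the start for case A. Each barrier comes from one starting conformer only. End minus start of case A comes to 0.3 kcal/mol, and the two count as level.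

Case B is read in the same order. Next to the axis of case B, C14 bears a hydrogen, C13 bears a methyl group, C11 bears a hydrogen and C15 bears a fluorine. Going through the plane brings C13 of case B past C11 and C14 past C15. At the transition state the angle between the two ring planes of case B comes to 0°; it is about 70° before the turn and about 70° after the turn. At the transition state, where C13 of case B meets C11, H12···H11 is down to 2.03 Å. The path requires a climb of 7.2 kcal/mol to the saddle point for case B. Each molecule has a single computed saddle point here, and others may exist. End minus start of case B is 0.0 kcal/mol, too little to call one the lower. The potential approximates ωB97M-V in def2-TZVPD. Setting the two energy profiles side by side gives the final comparison. The barrier of case A is 5.3 kcal/mol higher than that of case B. A carbon-carbon axis on a pair of six-membered rings stands here against a nitrogen-carbon axis on a five-membered ring, and the groups away from the axis also differ. These are different molecules, so a gap in barrier need not come from the axis alone.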